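What the forecaster had in view were the drawn structures, the list of bonds that change, and the kind of calculation that was to judge the answer; no energy, no length and no bond order of the transition state was available to it. The reaction is `[CH2:4]=[CH2:9].C=[C:7]=[CH:8][CH2:3]C>>C=[C:7](/[CH:8]=[CH:3]\C)[CH2:9][CH3:4]`. To fix the names, partner A is `C=[C:7]=[CH:8][CH2:3]C`, which bears C3, H3, C7 and C8, and partner B is `[CH2:4]=[CH2:9]`, which bears C4 and C9. As drawn, H3 leaves C3 and is taken over by C4, so C3-H3 breaks and C4-H3 forms. C9-C7 forms in the same step, and the product `C=[C:7](/[CH:8]=[CH:3]\C)[CH2:9][CH3:4]` carries two double bonds joined through the single bond C7-C8. The reacting atoms form a ring of six atoms at the transition state.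

From this the forecaster reasoned toward a barrier by weighing two pairs of arguments. It reasoned that partner B, lacking any activating group, should be a reluctant acceptor of the hydrogen, and that the bond from C3 to H3 should not be especially weak. Both points were expected to push the barrier up. Against them, the forecaster argued that the central carbon of the cumulated system should accept a new bond readily, and that the conjugation developing in the product should already help at the saddle point. For the geometry, the forecaster pictured the hydrogen roughly midway between its two carbons, since an unpolarised partner B was expected to give a nearly symmetric transfer. It thought that C3-H3 would be stretched slightly beyond C4-H3. On the position of the saddle point, the forecaster judged that the release of energy should keep it from being late, but that the roughly midway hydrogen should make it central.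

The geometry comes first among the computed results. The breaking bond starts from C3-H3 at 1.11 Å at the reactant end of the path, and the optimised saddle point has C3-H3 at 1.27 Å at the transition state. For this bond, the forecast of 1.38 Å for C3-H3 is 0.11 Å longer than the calculated value and counts as a hit. On the other side of the hydrogen, the same structure shows C4-H3 at 1.52 Å, against C4-H3 at 1.10 Å at the product end of the path. The blind forecast of 1.36 Å for C4-H3 at the transition state is 0.16 Å shorter than the calculated value. The guess that C3-H3 would be stretched slightly beyond C4-H3 does not hold: C4-H3 is the longer of the two. The carbon-carbon contact is found as C9-C7 at 2.10 Å. The structure is characterised by a single imaginary frequency of 906i cm-1.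

A convention is needed for the energies: unless something else is named, an energy here is an electronic energy at M06-2X/def2-TZVP on geometries from B3LYP-D3(BJ)/def2-SVP in the gas phase, and a barrier is counted from the complex of the two partners. The climb comes out as a 33.5 kcal/mol barrier in electronic energy above the complex of the two partners at M06-2X/def2-TZVP//B3LYP-D3(BJ)/def2-SVP in the gas phase. As to its height, the blind forecast of 30.0 kcal/mol for the barrier in electronic energy above the complex of the two partners at M06-2X/def2-TZVP//B3LYP-D3(BJ)/def2-SVP in the gas phase lies 3.5 kcal/mol under the calculated value. The path ends with a reaction energy in electronic energy between the minima at the two ends of the path at M06-2X/def2-TZVP//B3LYP-D3(BJ)/def2-SVP in the gas phase that comes to -36.8 kcal/mol.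

There remains the question of where along the path the saddle point lies, which is addressed through bond orders; charges are IAO charges and bond orders are Wiberg bond orders in the IAO basis, at B3LYP-D3(BJ)/def2-SVP. In these terms C3-H3 stands at 38% of its change in bond order at the transition state, and C4-H3 stands at 35% of its change in bond order. For the carbon-carbon bond, C9-C7 stands at 43% of its change in bond order. Over all of them, the three forming and breaking bonds have made 39% of their change in bond order on average. Regarding the position itself, the blind forecast that the transition state would be central does not hold: the saddle point is early.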